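`N#CC[N:8]=[N+:1]=[N-:3].C[Si](C)(C)[C:7]#[CH:5]`

Two bonds have to be made here, N8-C5 and N3-C7, and the reaction that demands them is `N#CC[N:8]=[N+:1]=[N-:3].C[Si](C)(C)[C:7]#[CH:5]>>C[Si](C)(C)[c:7]1[n:3][n:1][n:8](CC#N)[cH:5]1`. And what has to be broken? Look at the drawing and you find that nothing comes apart outright: N1-N3, N1-N8 and C5-C7 each stay a bond between the same two atoms, at reduced order.

Now walk through the structures with me. On the left you have an azide, a chain of three nitrogens. N8 carries the cyanomethyl group, N1 in the middle bears the formal plus charge, and N3 at the end bears the formal minus charge. Beside it you have an alkyne, with C5-C7 drawn as a triple bond. C7 carries the trimethylsilyl group and C5 carries the hydrogen. Which end of the azide goes to which end of the alkyne? The labels tell you: the substituted nitrogen N8 goes to C5, the carbon with the hydrogen, and the terminal nitrogen N3 goes to C7, the carbon with the silicon. Both new bonds belong to the same step, and no atom leaves.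

What do those two bonds build? Count the atoms on the right: the product is a ring of five atoms, three nitrogens in a row and two carbons, and the formal charges of the azide are gone. Go round it from C7 and you pass N3, N1, N8 and C5, then arrive back at C7. C5 stands between the two substituted ring atoms, N8 with its cyanomethyl group and C7 with its trimethylsilyl group. The cyano group and the silyl group are drawn the same on both sides of the arrow.

No structure was relaxed in a solvent: each number there rests on single points at the gas-phase geometries and is set against the gas phase; energies are electronic, at B3LYP-D3(BJ)/def2-SVP, the barrier counted from the complex of the two partners; 0.5 kcal/mol or less counts as about the same. The calculation finds, for this step, a barrier of 17.0 kcal/mol in the gas phase. For acetonitrile, the conductor-like model raises the barrier by 1.0 kcal/mol; SMD raises it by 0.9 kcal/mol. For toluene, the conductor-like model raises the barrier by 0.6 kcal/mol; SMD leaves it unchanged to the tenth of a kcal/mol: the second counts as about the same as in the gas phase. Between the two solvents in the conductor-like model the barrier differs by 0.4 kcal/mol, which counts as about the same. The charges are IAO charges. The labelled atoms are, as drawn, N8, N1 and N3 of the azide and C5 and C7 of the alkyne; N8-C5 and N3-C7 form at them, and N1-N3, N1-N8 and C5-C7 each end at reduced order. The labelled atoms bear 0.26 e less charge, whatever its sign, at the transition state than at the reactant end of the path. Of every 100 steps computed alike whose labelled atoms bear over 0.10 e less charge, signs aside, at the transition state, acetonitrile in the conductor-like model lowers the barrier in 31, leaves it about the same in 36 and raises it in 33: this step is one of the 33 with the higher barrier; in SMD acetonitrile raises this step's barrier.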